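The question is how high the barrier of this step is, and which number the word barrier stands for.

The ylide `C/[N+:3]([CH2-:2])=[CH:9]\[C:8](C)=[O:1]` carries a formal negative charge on the methylene end C2 and a formal positive charge on N3, which also bears a methyl group. An acetyl group, with C8 as its carbonyl carbon, sits on C9, next to N3. In the alkene `CC(=O)N[CH:6]=[CH2:7]` the acetamido group sits on C6, and C7 is a bare methylene end. The product is `CC(=O)N[C@H:6]1[CH2:2][N:3](C)[C@@H:9]([C:8](C)=[O:1])[CH2:7]1`, with a five-membered ring.

As drawn, from left to right, this step is a 1,3-dipolar cycloaddition of an azomethine ylide to an alkene.

Two bonds form, C9-C7 and C2-C6, and C7-C6 and N3-C9 drop to single bonds. The saddle point treated here is endo with respect to the acetamido group and s-cis at the carbonyl group on C9.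

The forecaster reasoned that the acetyl group would draw electron density from the ylide and leave C9 its electrophilic end, but probably mistook the end, since that group stabilises negative charge on C9 and leaves C2 the more electrophilic one. It reasoned that the acetamido nitrogen would donate into the alkene and make C7 the nucleophilic end. On those premises, the forecaster judged that pairing C9 with C7 should keep the barrier low. The forecaster thought that a charge-separated ylide with no solvent to stabilise it would start high in energy and face a low barrier. The forecaster reasoned that two pi bonds would give way to two sigma bonds and that the charge separation of the ylide would be quenched. It expected the reaction to release energy on that account, and it expected the lost delocalisation into the acetyl group to trim the release.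

Here the level is ωB97M-V/def2-TZVP//B3LYP-D3(BJ)/def2-SVP in the gas phase, energies are told in electronic energy and a barrier is measured from the separated molecules, save where something else is named.

For this saddle point the calculation gives a 4.3 kcal/mol barrier at ωB97M-V/def2-TZVP//B3LYP-D3(BJ)/def2-SVP in the gas phase, in electronic energy, above the separated molecules.

The blind forecast of 10.0 kcal/mol for the barrier in electronic energy above the separated molecules at ωB97M-V/def2-TZVP//B3LYP-D3(BJ)/def2-SVP in the gas phase proved 5.7 kcal/mol too high.

Zero-point energy is the vibrational energy that a molecule keeps even at absolute zero.

With this term included, the step shows a 5.7 kcal/mol barrier at ωB97M-V/def2-TZVP//B3LYP-D3(BJ)/def2-SVP in the gas phase, in electronic energy with zero-point energy, above the separated molecules. Going from electronic energy to electronic energy with zero-point energy at B3LYP-D3(BJ)/def2-SVP in the gas phase raises the barrier, counted from the separated molecules, by 1.4 kcal/mol.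

Enthalpy is the next kind, with a 5.2 kcal/mol barrier at ωB97M-V/def2-TZVP//B3LYP-D3(BJ)/def2-SVP in the gas phase, in enthalpy, above the separated molecules. Going from electronic energy to enthalpy at B3LYP-D3(BJ)/def2-SVP in the gas phase moves the barrier, counted from the separated molecules, by 0.9 kcal/mol: the two values count as about the same.

Free energy then brings an 18.1 kcal/mol barrier at ωB97M-V/def2-TZVP//B3LYP-D3(BJ)/def2-SVP in the gas phase, in free energy (harmonic, 1 atm), above the separated molecules. Going from electronic energy to free energy (harmonic, 1 atm) at B3LYP-D3(BJ)/def2-SVP in the gas phase raises the barrier, counted from the separated molecules, by 13.8 kcal/mol.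

Turning to the low modes, the computed value is a 19.4 kcal/mol barrier at ωB97M-V/def2-TZVP//B3LYP-D3(BJ)/def2-SVP in the gas phase, in free energy (low modes after Grimme, 1 atm), above the separated molecules. Turning to the standard state, the same saddle point has a 16.2 kcal/mol barrier at ωB97M-V/def2-TZVP//B3LYP-D3(BJ)/def2-SVP in the gas phase, in free energy (harmonic, 1 M), above the separated molecules. With both changes it has a 17.5 kcal/mol barrier at ωB97M-V/def2-TZVP//B3LYP-D3(BJ)/def2-SVP in the gas phase, in free energy (low modes after Grimme, 1 M), above the separated molecules.

Where does the step lead?

The path ends with a reaction energy of -42.5 kcal/mol at ωB97M-V/def2-TZVP//B3LYP-D3(BJ)/def2-SVP in the gas phase, in electronic energy, between the minima at the two ends of the path. The same minima carry a reaction energy of -31.4 kcal/mol at B3LYP-D3(BJ)/def2-SVP in the gas phase, in electronic energy, between the minima at the two ends of the path. The step has a reaction energy of -58.4 kcal/mol at ωB97M-V/def2-TZVP//B3LYP-D3(BJ)/def2-SVP in the gas phase, in electronic energy, between the separate, relaxed molecules of the two sides. The blind forecast of -42.0 kcal/mol for the reaction energy in electronic energy between the separate, relaxed molecules of the two sides at ωB97M-V/def2-TZVP//B3LYP-D3(BJ)/def2-SVP in the gas phase proved 16.4 kcal/mol too high.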